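`CC(C)(C)[C:3]1=[CH:9][C@H:8]([SiH3:5])[CH:6]=[CH:7]1`

I start with the ring, as any synthetic chemist does. It is a five-membered carbon ring with a tert-butyl group on C3 and a silyl group on C8. C8 is the one ring carbon with no double bond. Its two ring neighbours are C9 and C6, and each of these is the end of a ring double bond: C9 is double-bonded to C3, and C6 to C7. The reaction as drawn is `CC(C)(C)[C:3]1=[CH:9][C@H:8]([SiH3:5])[CH:6]=[CH:7]1>>CC(C)(C)[C:3]1=[CH:7][C@@H:6]([SiH3:5])[CH:8]=[CH:9]1`. As drawn, from left to right, this step is a [1,5]-sigmatropic shift of a silyl group around a cyclopentadiene ring. The two sides of this step are mirror images of one molecule, which a drawing without stereo marks does not show: the step is degenerate.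

From the drawing, Si5-C8 breaks and Si5-C6 forms. Around the ring, C8-C9 rises to a double bond and C7-C3 rises to a double bond, while C6-C7 drops to a single bond and C3-C9 drops to a single bond. The tert-butyl group stays on C3 throughout.

The saddle point and the minima on both sides were optimised at B3LYP-D3(BJ)/def2-SVP in gas phase, and every other level here is a single point on those geometries. Two questions are open. How high is the pass that the silyl group must cross between C8 and C6, and how far does that number differ from one level to the next? What energy separates the two ends of the step at each level?

What follows is electronic energy at B3LYP-D3(BJ)/def2-SVP in the gas phase wherever nothing else is named, with each barrier counted from the reactant at its lowest located minimum. Crossing the pass costs the silyl group a barrier of 15.1 kcal/mol at B3LYP-D3(BJ)/def2-SVP in the gas phase, in electronic energy, above the reactant at its lowest located minimum. The first single point comes to a barrier of 12.7 kcal/mol at M06-2X/def2-TZVP//B3LYP-D3(BJ)/def2-SVP in the gas phase, in electronic energy, above the reactant at its lowest located minimum. Keeping that basis set and changing the functional gives a barrier of 13.8 kcal/mol at ωB97M-V/def2-TZVP//B3LYP-D3(BJ)/def2-SVP in the gas phase, in electronic energy, above the reactant at its lowest located minimum. The remaining single point, with its own functional and basis set, gives a barrier of 15.5 kcal/mol at ωB97X-D/6-311+G(d,p)//B3LYP-D3(BJ)/def2-SVP in the gas phase, in electronic energy, above the reactant at its lowest located minimum.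

Now the two ends of the step. The calculation has a reaction energy of 0.0 kcal/mol at B3LYP-D3(BJ)/def2-SVP in the gas phase, in electronic energy, between the reactant and the product, each at its lowest located minimum. The first single point gives a reaction energy of 0.0 kcal/mol at M06-2X/def2-TZVP//B3LYP-D3(BJ)/def2-SVP in the gas phase, in electronic energy, between the reactant and the product, each at its lowest located minimum. The second gives a reaction energy of 0.0 kcal/mol at ωB97M-V/def2-TZVP//B3LYP-D3(BJ)/def2-SVP in the gas phase, in electronic energy, between the reactant and the product, each at its lowest located minimum. The third gives a reaction energy of 0.0 kcal/mol at ωB97X-D/6-311+G(d,p)//B3LYP-D3(BJ)/def2-SVP in the gas phase, in electronic energy, between the reactant and the product, each at its lowest located minimum.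

Back to the pass, with each single point set against the geometry's own level. For the first, going from B3LYP-D3(BJ)/def2-SVP to M06-2X/def2-TZVP//B3LYP-D3(BJ)/def2-SVP, in electronic energy in the gas phase, lowers the barrier, counted from the reactant at its lowest located minimum, by 2.4 kcal/mol. For the second, going from B3LYP-D3(BJ)/def2-SVP to ωB97M-V/def2-TZVP//B3LYP-D3(BJ)/def2-SVP, in electronic energy in the gas phase, lowers the barrier, counted from the reactant at its lowest located minimum, by 1.3 kcal/mol. For the third, going from B3LYP-D3(BJ)/def2-SVP to ωB97X-D/6-311+G(d,p)//B3LYP-D3(BJ)/def2-SVP, in electronic energy in the gas phase, moves the barrier, counted from the reactant at its lowest located minimum, by 0.4 kcal/mol, which counts as about the same.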